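Bonds to track in `O=[C:4]1[CH2:5][CH:6]=[C:7](Cl)[C@H:9](c2ccccc2)[O:8]1>>O=[C:4]=[O:8].Cl/[C:7]([CH:6]=[CH2:5])=[CH:9]\c1ccccc1`: C5-C4 breaks and C9-O8 breaks, both of them ring bonds. C5-C6 rises to a double bond, C7-C9 rises to a double bond, O8-C4 rises to a double bond, and C6-C7 drops to a single bond. The ring as drawn has six atoms: C4, C5, C6, C7, C9 and O8. Chlorine is on C7, the phenyl group is on C9, and C4 carries the carbonyl oxygen. With both ring bonds gone, C4 leaves with O8 and that carbonyl oxygen as `O=C=O`, and the other four ring atoms stay behind as the chain of the diene `C=C/C(Cl)=C/c1ccccc1`. The step drawn here, read from left to right, is a retro-hetero-Diels-Alder loss of carbon dioxide from a 3,6-dihydro-2-pyranone to a diene.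

Note for later me on where the geometries come from: the saddle point and the minima on both sides were optimised at B3LYP-D3(BJ)/def2-SVP, and M06-2X/6-31G(d) and ωB97X-D/6-311+G(d,p) are single points on those geometries. Three things are open. How high is the barrier at the geometry's own level? What does each single-point level give for this same saddle point? And what reaction energy goes with each level?

Energies are given in electronic energy at B3LYP-D3(BJ)/def2-SVP in the gas phase, unless something else is named, and a barrier is counted from the reactant at its lowest located minimum. Starting from the geometry's own level, the step has a 35.0 kcal/mol barrier in electronic energy above the reactant at its lowest located minimum at B3LYP-D3(BJ)/def2-SVP in the gas phase. The first single-point level gives a 46.1 kcal/mol barrier in electronic energy above the reactant at its lowest located minimum at M06-2X/6-31G(d)//B3LYP-D3(BJ)/def2-SVP in the gas phase. The second one gives a 39.9 kcal/mol barrier in electronic energy above the reactant at its lowest located minimum at ωB97X-D/6-311+G(d,p)//B3LYP-D3(BJ)/def2-SVP in the gas phase.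

Now the balance of the whole step, from the ring to carbon dioxide and the diene. The geometry's own level gives a reaction energy of -2.1 kcal/mol in electronic energy between the separate, relaxed molecules of the two sides at B3LYP-D3(BJ)/def2-SVP in the gas phase. The first single-point level gives a reaction energy of 5.6 kcal/mol in electronic energy between the separate, relaxed molecules of the two sides at M06-2X/6-31G(d)//B3LYP-D3(BJ)/def2-SVP in the gas phase. The second one gives a reaction energy of -1.0 kcal/mol in electronic energy between the separate, relaxed molecules of the two sides at ωB97X-D/6-311+G(d,p)//B3LYP-D3(BJ)/def2-SVP in the gas phase.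

Last, the shifts of the barrier, kept in the same order of levels. In electronic energy in the gas phase, the change from B3LYP-D3(BJ)/def2-SVP to M06-2X/6-31G(d)//B3LYP-D3(BJ)/def2-SVP raises the barrier, counted from the reactant at its lowest located minimum, by 11.1 kcal/mol. For the second single-point level, in electronic energy in the gas phase, the change from B3LYP-D3(BJ)/def2-SVP to ωB97X-D/6-311+G(d,p)//B3LYP-D3(BJ)/def2-SVP raises the barrier, counted from the reactant at its lowest located minimum, by 4.9 kcal/mol.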